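What sits on the reacting atoms, before anyone speaks of energy? Take the methylthio member as drawn: `CS[c:7]1o[cH:1][cH:6][cH:3]1.c1coc(C[CH:9]=[O:4])c1>>CS[C@@:7]12O[C@@H:1]([CH:6]=[CH:3]1)[C@@H:9](Cc1ccco1)[O:4]2`. The furan `CS[c:7]1[cH:3][cH:6][cH:1]o1` has two ring carbons bonded to its ring oxygen. C7 is one of them and carries the methylthio group, while C1 is the other and carries hydrogen. The remaining ring carbons stand between them, with C3 next to C7 and C6 next to C1. The aldehyde `[O:4]=[CH:9]Cc1ccco1` brings C9 and O4, joined as a carbonyl, and a methylene group ties C9 to a second furan ring that takes no part in the change of bonds.

Which bonds have to change? Two bonds form, C1-C9 and C7-O4, and the reacting atoms make up a ring of six atoms at the transition state. C6-C3 rises to a double bond. C1-C6, C3-C7 and C9-O4 each drop to a single bond. The ring oxygen stays bonded to C1 and C7 and bridges them in the product `CS[C@]12C=C[C@H](O1)[C@@H](Cc1ccco1)O2`.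

What differs from member to member? The aldehyde stays the same, and the variation lies in the group on C7, itself a reacting atom, the one that receives O4. The furan `Br[c:7]1[cH:3][cH:6][cH:1]o1` bears the bromo group, `CC(=O)N[c:7]1[cH:3][cH:6][cH:1]o1` the acetamido group and `CC[c:7]1[cH:3][cH:6][cH:1]o1` the ethyl group. Sorting them by the atom bound to C7 gives sulfur in the methylthio member, bromine in the bromo member, nitrogen in the acetamido member and carbon in the ethyl member.

What could be said from these drawings alone? The forecaster reasoned that the furan would be the electron-rich partner and the carbonyl the electron-poor one. It reasoned that positive character would build on C7 before O4 closed onto it. The forecaster thought that the group on C7 would control the barrier mainly through how well it stabilized that developing centre. The forecaster expected that the acetamido member would have the lowest barrier because the nitrogen lone pair would conjugate straight into C7. The forecaster judged that the methylthio member would come second because its sulfur lone pairs would stabilize positive charge on the adjacent carbon. The forecaster thought that the ethyl member would come third because ethyl would offer only weak donation and no lone pair. The forecaster expected that the bromo member would have the highest barrier because bromine would pull electron density from C7 and from the ring.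

A claim like that needs numbers, and numbers need a convention. Unless the sentence names something else, read every energy as electronic energy at ωB97M-V/def2-TZVP on geometries from B3LYP-D3(BJ)/def2-SVP in the gas phase and every barrier as measured from the separated molecules.

How high, in the calculation, is each barrier? The blind forecast that the barriers would rise in the order the acetamido member, the methylthio member, the ethyl member and the bromo member holds as far as the calculation tells them apart: in rising order of the barrier in electronic energy above the separated molecules at ωB97M-V/def2-TZVP//B3LYP-D3(BJ)/def2-SVP in the gas phase: the acetamido member, 16.7 kcal/mol; the methylthio member, 17.8 kcal/mol, and the ethyl member, 18.8 kcal/mol, about the same; the bromo member, 22.1 kcal/mol. How wide is the series? It spans a range of 5.4 kcal/mol between the lowest and the highest value of the barrier in electronic energy above the separated molecules at ωB97M-V/def2-TZVP//B3LYP-D3(BJ)/def2-SVP in the gas phase in the series. A check on that width comes from a second functional, with a range of 5.2 kcal/mol between the lowest and the highest value of the barrier in electronic energy above the separated molecules at B3LYP-D3(BJ)/def2-SVP in the gas phase in the series.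

Where does each reaction finish in the calculation? In rising order of the reaction energy in electronic energy between the separate, relaxed molecules of the two sides at ωB97M-V/def2-TZVP//B3LYP-D3(BJ)/def2-SVP in the gas phase: the acetamido member, -4.3 kcal/mol; the ethyl member, -3.2 kcal/mol, and the bromo member, -2.8 kcal/mol, about the same; the methylthio member, -1.7 kcal/mol.

The saddle points themselves are the next thing to examine, and the terms for them need fixing. The charges are IAO charges and the bond orders are of Wiberg's kind, in the IAO basis, at B3LYP-D3(BJ)/def2-SVP. Where on the path do they stand? The transition state is central in all four members.

Which of the two new bonds has come further in each member? C1-C9 is further along than C7-O4 at the transition state of the methylthio member, and C1-C9 is further along than C7-O4 at the transition state of the bromo member. Do the acetamido and ethyl members go the other way? At the transition state of the acetamido member, C1-C9 is further along than C7-O4, and at the transition state of the ethyl member, C7-O4 is less advanced than C1-C9.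

Which distances do the optimised structures carry for the carbon-carbon bond in the making? In rising order of the length of C1-C9 at the transition state: the acetamido member, 1.75 Å, and the methylthio member, 1.76 Å, about the same; the bromo member, 1.80 Å; the ethyl member, 1.85 Å. Does the barrier go along with that distance?

Among the four members, in three of the four pairs that differ in both, the lower barrier in electronic energy above the separated molecules at ωB97M-V/def2-TZVP//B3LYP-D3(BJ)/def2-SVP in the gas phase goes with the shorter C1-C9 distance at the transition state, in the other one with the longer; in one further pair the barrier differs though that distance does not.

The other new bond comes next. In rising order of the length of C7-O4 at the transition state: the ethyl member, 2.03 Å, and the bromo member, 2.06 Å, about the same; the methylthio member, 2.10 Å, and the acetamido member, 2.12 Å, about the same.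

Charges remain to be asked about, and the oxygen O4 is one atom to examine. In rising order of the charge on O4 at the transition state: the acetamido member, -0.58 e; the methylthio member, -0.54 e; the bromo member, -0.51 e, and the ethyl member, -0.51 e, about the same. Its partner in the new bond is C7, the very atom that bears the varied group. In rising order of the charge on C7 at the transition state: the methylthio member, 0.18 e; the bromo member, 0.22 e; the ethyl member, 0.33 e; the acetamido member, 0.40 e. Does the barrier go along with the charge on C7?

Among the four members, in four of the five pairs that differ in both, the lower barrier in electronic energy above the separated molecules at ωB97M-V/def2-TZVP//B3LYP-D3(BJ)/def2-SVP in the gas phase goes with the more positive charge on C7 at the transition state, in the other one with the less positive.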